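`C[N:5]1[C:3](=O)[N:2]1[CH3:6]`

The bonds of this step change in a ring of four atoms at the saddle point, C6, N5, C3 and N2; as drawn, the step is `C[N:5]1[C:3](=O)[N:2]1[CH3:6]>>C[N:5]([N:2]=[C:3]=O)[CH3:6]`. A carbon-nitrogen bond forms, two carbon-nitrogen bonds break and a carbon-nitrogen single bond becomes a double bond: this pattern the step shares with the other members of its class, steps that start from one molecule, all from a public data set, all recomputed at one level. The class takes in which changing bonds share an atom and leaves out all else in a structure; in size the members go up to 10 non-hydrogen atoms. Now the drawing itself. The reactant is a diaziridinone: a three-membered ring of two nitrogens and one carbon, neutral, with no formal charge anywhere. C3 is the ring carbon, and it carries the carbonyl oxygen outside the ring, so it has a single bond to each nitrogen. N2 and N5 are bonded to each other as well, and each bears one methyl group. On N2 that methyl is C6; the methyl on N5 has no label. Neither nitrogen has a hydrogen. Note to self: C6 is the only methyl that changes its partner. C6-N2 breaks and C6-N5 forms, which puts that methyl on the other nitrogen of the ring. N5-C3 breaks, and that opens the three-membered ring. N2-C3 rises to a double bond. The product is an isocyanate: C3 now stands doubly bonded to N2 as well as to oxygen, N2 bears no methyl, and N5 bears two methyl groups. Measured from the minimum at the reactant end of the path, the two barriers share one level, B3LYP-D3(BJ)/def2-SVP, which also gave geometries and harmonic frequencies; the gas counts as ideal, 1 atm, 298.15 K; in this class one molecule passes through the saddle point. A Gibbs free energy of activation adds to the electronic barrier the changes in zero-point energy, thermal enthalpy and, times minus the temperature, entropy. This step has an electronic barrier of 73.7 kcal/mol; in free energy it stands at 71.4 kcal/mol: a correction of -2.3 kcal/mol. By itself the entropy term is -0.2 kcal/mol: on one molecule's way to the saddle point, translation and nearly all rotation stay as they were. In the 156 steps counted for this class the median correction is -1.9 kcal/mol, four in five from -3.6 kcal/mol to -0.6 kcal/mol; this step's correction lies inside that range. An estimate for a further step of the class: its electronic barrier with 1.9 kcal/mol taken off, give or take 1.7 kcal/mol; at least four counted steps in five bear that out. Tried on this step: 73.7 kcal/mol with 1.9 kcal/mol taken off comes to 71.8 kcal/mol; the calculation gives 71.4 kcal/mol: 0.4 kcal/mol off, inside the margin.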